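`[Pd+:5](<-[P:6](C(C)(C)C)(C(C)(C)C)C(C)(C)C)([c:2]1cc2c(c(C(F)(F)F)c1[N+](=O)[O-])nc(S(C)(=O)=O)c(n2)NC(C)C)<-[OH:1][B-:3]([c:4]1ccc(F)cc1)(O)O`

I start with what stays put. P6, C2 and O1 hold on to Pd5 on both sides of the step, and O1 stays on B3. Here is the step: `[Pd+:5](<-[P:6](C(C)(C)C)(C(C)(C)C)C(C)(C)C)([c:2]1cc2c(c(C(F)(F)F)c1[N+](=O)[O-])nc(S(C)(=O)=O)c(n2)NC(C)C)<-[OH:1][B-:3]([c:4]1ccc(F)cc1)(O)O>>[Pd:5](<-[OH:1][B:3](O)O)([c:4]1ccc(F)cc1)(<-[P:6](C(C)(C)C)(C(C)(C)C)C(C)(C)C)[c:2]1c(c(c2nc(S(=O)(=O)C)c(NC(C)C)nc2c1)C(F)(F)F)[N+](=O)[O-]`. What happens here is the transmetalation of an aryl boronate to palladium. A note on where my numbers come from. The origin of energies and geometries is a neural network potential, OrbMol v2. I read the left side first. Pd5 carries a positive charge and holds P6, C2 and O1. The phosphine is tri-tert-butylphosphine, bound through P6. The ring on C2 is a quinoxaline, with a nitro group on the carbon beside C2 and a trifluoromethyl group next along. Its pyrazine ring carries a methylsulfonyl group and an isopropylamino group. B3 carries a negative charge and holds O1, hydroxy groups and a para-fluorophenyl ring through C4. The drawing leaves it out, but C4 bridges B3 and Pd5 from the start. Pd5-C4 forms and C4-B3 breaks. On the right, B3 holds oxygens alone, as neutral boric acid attached through O1. This is one step of the cycle, from a complex taken as already formed.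

The forecaster took Pd5 for a cationic, strongly electrophilic centre, its aryl group on C2 pulled hard by the nitro, trifluoromethyl and sulfonyl substituents. It judged the boronate at B3 electron-rich, with C4 already leaning toward the vacant site opposite P6. It saw the small ring of Pd5, O1, B3 and C4 as largely preorganised, and it put the main cost in the strain of that ring as C4 slid from boron onto the metal. It thought the para-fluoro group hardly mattered and that the phosphine sat opposite C4 without crowding it, and it settled on a modest barrier. At the transition state it pictured C4 bridging boron and palladium, with the forming bond still somewhat longer than its final value. For the end it pictured a true palladium-aryl bond and neutral boric acid held through O1, with charge separation gone and boron back in its planar form, and it called the step clearly downhill even with O1 becoming a weaker donor.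

Now I turn to the calculation. The potential was fitted to ωB97M-V/def2-TZVPD. I take the energies first. Barriers count from the starting form, as gas-phase electronic energy, if nothing else is said. The path climbs to a saddle point 11.5 kcal/mol above the start in electronic energy. The barrier belongs to one starting conformer. I also get a free energy barrier of 10.1 kcal/mol at 298 K (low modes after Grimme). The guess for the barrier in electronic energy, 8.0 kcal/mol, was 3.5 kcal/mol too low. Then I look at the far end of the path. The end lies 2.7 kcal/mol below the start in electronic energy. The free energy of the step at 298 K comes to -4.6 kcal/mol. For end minus start in electronic energy the forecast came to -13.0 kcal/mol, 10.3 kcal/mol too low. The end then faces a return barrier of 14.2 kcal/mol in electronic energy.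

Now the bonds. Pd5-C4 is 2.42 Å at the outset, 2.17 Å at the top and 2.03 Å at the finish. For the forming bond at the transition state the guess came to 2.20 Å, 0.03 Å too long. C4-B3 is 1.65 Å at the outset and 1.99 Å at the top. On the breaking bond at the saddle point the forecaster offered 1.85 Å, which is 0.14 Å too short. I check the rest of the sphere around Pd5. At the top C4 stands opposite P6, and O1 opposite C2. Pd5-O1 runs from 2.12 Å at the outset to 2.15 Å at the top. At the top Pd5-C2 measures 1.98 Å; it is 1.97 Å at the outset and 1.98 Å at the finish. Pd5-P6 moves from 2.34 Å through 2.40 Å at the top to 2.49 Å. Last, I turn to boron. The total of the angles between the oxygens at B3 reads 342° at the top, against 329° at the outset and 360° at the finish.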